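`[NH:3]=[CH2:1].C=[C:8](C(=O)O)[CH:5]=O`

C1-C8, N3-C5 and C8-C5 are the bonds to be made and broken in `[NH:3]=[CH2:1].C=[C:8](C(=O)O)[CH:5]=O>>C=[C:8](C(=O)O)[CH2:1][NH:3][CH:5]=O`. Sorted by what happens to the bonds, this step stands with steps that start from two molecules, from a public data set, recomputed alike, in which likewise a carbon-carbon bond forms, a carbon-nitrogen bond forms, a carbon-carbon bond breaks and a carbon-nitrogen double bond becomes a single bond. For the class it counts which bonds change and which of them share an atom, nothing else in the molecules; no member has more than 10 non-hydrogen atoms. The first reactant, `[CH2:1]=[NH:3]`, is methanimine, the simplest imine: C1 is a methylene carbon with two hydrogens, doubly bonded to N3, which carries one hydrogen. The second reactant, `C=[C:8]([CH:5]=O)C(=O)O`, is built around C8, an alkene carbon. C8 carries a terminal methylene group through a carbon-carbon double bond, a carboxylic acid group and the formyl carbon C5, which bears one hydrogen and a doubly bonded oxygen. C1-C8 forms and N3-C5 forms, while C8-C5 breaks and C1-N3 drops to a single bond. The reacting atoms are C1 and N3 of the imine and C8 and C5 of the acid, and at the saddle point they form a ring of four atoms. The product, `C=[C:8]([CH2:1][NH:3][CH:5]=O)C(=O)O`, holds a formamide unit: N3 now bears C1, C5 and one hydrogen, and C8 bears C1 in the place of the formyl carbon. The geometries come from B3LYP-D3(BJ)/def2-SVP; the barriers, electronic energies in the gas phase, count from the separated molecules. This step's barrier reads 55.7 kcal/mol at B3LYP/def2-SVP and 50.3 kcal/mol at B3LYP-D3(BJ)/def2-SVP, a move by -5.4 kcal/mol. The class's own record, 44 steps computed alike: a median move of -6.8 kcal/mol, eight of ten from -8.2 kcal/mol to -5.1 kcal/mol: this step lies inside that span. The barrier at B3LYP-D3(BJ)/def2-SVP of a next step computed alike is estimated by its barrier at B3LYP/def2-SVP with the class's median added, give or take 1.7 kcal/mol: in the class itself that held for eight of ten or more of the steps. Taken as it is, this step's barrier at B3LYP/def2-SVP misses the one at B3LYP-D3(BJ)/def2-SVP by 5.4 kcal/mol; adding the median gives 48.9 kcal/mol and leaves 1.4 kcal/mol: within the allowance. The 44 steps counted include this step.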